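Student: How does the silyl group get from the carbon beside the carbonyl over to the oxygen, and how high is the climb?

Tutor: Start with what is drawn. `CC(C)(C)C[C:9](=[O:7])[CH2:6][SiH3:3]>>CC(C)(C)C[C:9]([O:7][SiH3:3])=[CH2:6]` On the left, silicon sits on C6 and carries three hydrogens besides. C6 is a methylene carbon joined to the carbonyl carbon C9, and O7 is the oxygen double-bonded to C9. The other neighbour of C9 is a methylene that bears a tert-butyl group. On the right, silicon sits on O7, and C6 is a terminal methylene double-bonded to C9.

As drawn, from left to right, this step is a 1,3-shift of a silyl group from carbon to oxygen.

Reading across the arrow, Si3-O7 forms and Si3-C6 breaks, while C6-C9 rises to a double bond and C9-O7 drops to a single bond.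

From these structures alone, the forecaster pictured silicon bridging C6 and O7 at once. It reasoned that silicon would tolerate a fifth ligand, so it expected a single continuous passage. The forecaster expected O7 to bind silicon before the bond to C6 had stretched much. It reasoned that charge at C6 would develop only as that bond lengthened. The transition state was expected near the middle of the path, with both partial bonds present. The forecaster reasoned that the bridging would cost energy and that the fifth ligand would pay part of it back. It assumed that the group on C9 would neither help nor hinder the transition state much.

Now let us follow the path. Barriers are counted from the minimum at the reactant end of the path; unless something else is named they are given in electronic energy, in the gas phase, at B3LYP-D3(BJ)/def2-SVP. Also, bond orders are Wiberg bond orders in the IAO basis.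

Watch Si3-O7 and Si3-C6: at 23% of the stretch of the path in which the bonds change the electronic energy at B3LYP-D3(BJ)/def2-SVP in the gas phase is 13.6 kcal/mol above the minimum at the reactant end of the path, with Si3-O7 at 2.26 Å (bond order 0.14), Si3-C6 at 1.96 Å (0.83).

Where does the transition state lie? The transition state comes at 61% of the stretch of the path in which the bonds change. The blind forecast that the transition state would be central holds: the two forming and breaking bonds have made 55% of their change in bond order at the transition state, on average: by that measure (under 40% early, over 60% late) it is central; where it lies on the way, in per cent of the stretch, is another measure.

In the calculation, that saddle point carries a 26.5 kcal/mol barrier in electronic energy above the minimum at the reactant end of the path at ωB97M-V/def2-TZVP//B3LYP-D3(BJ)/def2-SVP in the gas phase. Next to it stands a 30.5 kcal/mol barrier in electronic energy above the minimum at the reactant end of the path at B3LYP-D3(BJ)/def2-SVP in the gas phase. The blind forecast of 28.0 kcal/mol for the barrier in electronic energy above the minimum at the reactant end of the path at B3LYP-D3(BJ)/def2-SVP in the gas phase lies 2.5 kcal/mol under the calculated value.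

Do Si3-O7 and Si3-C6 change together or one after the other? Si3-O7 is half changed at 57% of the stretch of the path in which the bonds change, and Si3-C6 is half changed at 59% of that stretch. The blind forecast that Si3-O7 would change before Si3-C6 along the path stays open: the calculation does not settle it. As for the shape of the path, the forecast that the path would run in one stage holds: along the path the bonds change in one stage.

Look once more at Si3-O7 and Si3-C6: at 74% of the stretch of the path in which the bonds change the electronic energy at B3LYP-D3(BJ)/def2-SVP in the gas phase is 26.3 kcal/mol above the minimum at the reactant end of the path, with Si3-O7 at 1.84 Å (bond order 0.60), Si3-C6 at 2.39 Å (0.21).

At 74% of that stretch the path is not yet at its end: the energy there lies 32.2 kcal/mol above the minimum at the product end of the path. The calculation gives a -5.9 kcal/mol reaction energy in electronic energy between the minima at the two ends of the path at B3LYP-D3(BJ)/def2-SVP in the gas phase.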